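Student: Given only the two drawn molecules, how high a barrier and what kind of transition state would somebody pencil in, and what does the calculation say to that?

Let me take you through it in the order in which a mind would go. The forecaster thought at once of a cycloaddition in which a three-atom unit closes onto a triple bond in a single event. Before its reasoning, the names, which we shall keep throughout: partner A is `C[N-:5][N+:7]#[C:1]c1ccc(F)cc1`, which bears C1, N5 and N7, and partner B is `[CH:9]#[C:2]C#N`, which bears C2 and C9. As drawn, C1 carries the fluorophenyl ring and N5 carries the methyl group and the formal negative charge, with N7 between them. In the other molecule C2 carries the cyano group and C9 carries the hydrogen. The ring of the product, `C[n:5]1[n:7][c:1](-c2ccc(F)cc2)[cH:9][c:2]1C#N`, asks for two new bonds: C1-C9 forms and N5-C2 forms.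

Now the reasoning. The forecaster argued that the cyano group pulls density away from the triple bond, so that C9 should be the place where a nucleophile would strike. It reasoned that the highest occupied orbital of the three-atom unit would sit mainly on C1. The contact between C1 and C9 was therefore expected to be the tighter of the two at the saddle point, and the forecaster pictured N5 still standing further off from C2. The forecaster judged the product to be a strongly stabilised heterocycle, so that a great deal of energy should be released. From that release it inferred that the transition state would come early. For the barrier, the forecaster assumed that the distortion needed would be small, and it thought that the cyano group would bring the acceptor orbital of the alkyne down. It also thought that the aryl group on C1 would cost hardly anything. A low barrier, though a clearly positive one, was what it expected.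

Then the calculation, beginning with the geometry. At the saddle point the reacting atoms form a ring of five atoms, and the carbon-carbon contact comes out as C1-C9 at 2.30 Å at the transition state. On this distance, the forecast of 2.20 Å for C1-C9 came out 0.10 Å too short, which counts as a hit. The other contact of the optimised structure is N5-C2 at 2.59 Å. The forecast of 2.55 Å for N5-C2 came out 0.04 Å too short, which counts as a hit.

How far have the bonds come by then? A word on terms is needed here: by bond order is meant the Wiberg bond order in the IAO basis, by charge the IAO charge, at B3LYP-D3(BJ)/def2-SVP. With that settled, C1-C9 stands at 16% of its change in bond order at the transition state, and N5-C2 stands at 9% of its change in bond order. The triple bond of the alkyne appears as C9-C2 with a bond order of 2.52. Concerning the place of the saddle point along the path, the blind forecast that the transition state would be early holds: the saddle point is early.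

Some electron density has moved between the molecules as well: partner A has given up 0.16 e of charge at the transition state. The orbital energies go with that direction, because the gap from the HOMO of partner B to the LUMO of partner A at B3LYP-D3(BJ)/def2-SVP, 7.1 eV, is larger than the gap from the HOMO of partner A to the LUMO of partner B at B3LYP-D3(BJ)/def2-SVP, 4.2 eV.

Only now do we need energies, and with them a convention: what follows is electronic energy at ωB97M-V/def2-TZVP on geometries from B3LYP-D3(BJ)/def2-SVP in the gas phase wherever nothing else is named, with each barrier counted from the separated molecules. For the reaction as a whole the computed figure is a reaction energy of -116.9 kcal/mol in electronic energy between the separate, relaxed molecules of the two sides at ωB97M-V/def2-TZVP//B3LYP-D3(BJ)/def2-SVP in the gas phase. The cost of bending the two molecules into shape can be set against what they get back from each other: the 6.4 kcal/mol of electronic energy to distort partner A, the 4.0 kcal/mol of electronic energy to distort partner B and the electronic interaction energy of -12.7 kcal/mol between them add up to the barrier of -2.3 kcal/mol in electronic energy above the separated molecules at B3LYP-D3(BJ)/def2-SVP in the gas phase. That was the level of the geometry. For the climb itself the single point yields a 2.1 kcal/mol barrier in electronic energy above the separated molecules at ωB97M-V/def2-TZVP//B3LYP-D3(BJ)/def2-SVP in the gas phase. As to that height, the blind forecast of 9.0 kcal/mol for the barrier in electronic energy above the separated molecules at ωB97M-V/def2-TZVP//B3LYP-D3(BJ)/def2-SVP in the gas phase came out 6.9 kcal/mol too high.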